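Student: How far does the barrier of this step differ from level to level when the structures stay the same?

Tutor: Start with the drawing: `FC(F)(F)[C:5](=[O:1])[CH-:8][N+:2]#[C:3]c1ccco1>>FC(F)(F)[c:5]1[o:1][c:3](-c2ccco2)[n:2][cH:8]1`. On the left, C5 carries the trifluoromethyl group and a double bond to O1, and it is joined to C8, the carbon with the formal negative charge. C8 is joined to N2, which bears the formal positive charge, and N2 has a triple bond to C3. C3 carries the furan ring. As drawn, from left to right, this step is a ring closure of a C-acyl nitrile ylide to an oxazole. The new bond is C3-O1, and it closes a five-membered ring of O1, C3, N2, C8 and C5. In the same step C5-O1 drops to a single bond, N2-C3 drops to a double bond and C8-C5 rises to a double bond.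

The saddle point and the minima on both sides were optimised at B3LYP-D3(BJ)/def2-SVP, and every other level here is a single point on those structures. How high is the barrier to this closure? What is the reaction energy? How far do those two numbers differ from one level to the next?

The setting, unless another is named: electronic energy, B3LYP-D3(BJ)/def2-SVP, the gas phase, with a barrier measured from the reactant at its lowest located minimum. The calculation gives a barrier that comes to 1.7 kcal/mol in electronic energy above the reactant at its lowest located minimum at B3LYP-D3(BJ)/def2-SVP in the gas phase. The closure comes with a -36.7 kcal/mol reaction energy in electronic energy between the reactant and the product, each at its lowest located minimum at B3LYP-D3(BJ)/def2-SVP in the gas phase.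

The round opens with B3LYP/def2-SVP. The step has a barrier that comes to 2.4 kcal/mol in electronic energy above the reactant at its lowest located minimum at B3LYP/def2-SVP//B3LYP-D3(BJ)/def2-SVP in the gas phase. Its energy balance is a -36.2 kcal/mol reaction energy in electronic energy between the reactant and the product, each at its lowest located minimum at B3LYP/def2-SVP//B3LYP-D3(BJ)/def2-SVP in the gas phase. From B3LYP-D3(BJ)/def2-SVP to B3LYP/def2-SVP//B3LYP-D3(BJ)/def2-SVP the barrier, counted from the reactant at its lowest located minimum, moves by 0.7 kcal/mol: the two values count as about the same; both barriers are in electronic energy in the gas phase.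

Now the basis set changes, with B3LYP-D3(BJ)/def2-TZVP. The computed step has a barrier that comes to 1.5 kcal/mol in electronic energy above the reactant at its lowest located minimum at B3LYP-D3(BJ)/def2-TZVP//B3LYP-D3(BJ)/def2-SVP in the gas phase. The closure comes with a -34.6 kcal/mol reaction energy in electronic energy between the reactant and the product, each at its lowest located minimum at B3LYP-D3(BJ)/def2-TZVP//B3LYP-D3(BJ)/def2-SVP in the gas phase. From B3LYP-D3(BJ)/def2-SVP to B3LYP-D3(BJ)/def2-TZVP//B3LYP-D3(BJ)/def2-SVP the barrier, counted from the reactant at its lowest located minimum, moves by 0.2 kcal/mol: the two values count as about the same; both barriers are in electronic energy in the gas phase.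

Then comes another functional, with ωB97X-D/def2-SVP. The ring closure has a barrier that comes to 1.7 kcal/mol in electronic energy above the reactant at its lowest located minimum at ωB97X-D/def2-SVP//B3LYP-D3(BJ)/def2-SVP in the gas phase. Its energy balance is a -44.2 kcal/mol reaction energy in electronic energy between the reactant and the product, each at its lowest located minimum at ωB97X-D/def2-SVP//B3LYP-D3(BJ)/def2-SVP in the gas phase. From B3LYP-D3(BJ)/def2-SVP to ωB97X-D/def2-SVP//B3LYP-D3(BJ)/def2-SVP the barrier, counted from the reactant at its lowest located minimum, moves by 0.0 kcal/mol: the two values count as about the same; both barriers are in electronic energy in the gas phase.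

The round ends with ωB97X-D/def2-TZVP. Here the step has a barrier that comes to 1.6 kcal/mol in electronic energy above the reactant at its lowest located minimum at ωB97X-D/def2-TZVP//B3LYP-D3(BJ)/def2-SVP in the gas phase. The closure comes with a -42.6 kcal/mol reaction energy in electronic energy between the reactant and the product, each at its lowest located minimum at ωB97X-D/def2-TZVP//B3LYP-D3(BJ)/def2-SVP in the gas phase. From B3LYP-D3(BJ)/def2-SVP to ωB97X-D/def2-TZVP//B3LYP-D3(BJ)/def2-SVP the barrier, counted from the reactant at its lowest located minimum, moves by 0.1 kcal/mol: the two values count as about the same; both barriers are in electronic energy in the gas phase.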